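`N#CC[C@@H:1]([CH3:2])[O:5][CH:3]=[O:7]`

The reacting carbon C1 of the ester carries one hydrogen, the methyl carbon C2, the oxygen O5 and a methylene group that bears the cyano group; O5 is bonded to the formyl carbon C3, whose doubly bonded oxygen is O7, and H2 is one of the three hydrogens on C2. The reaction as drawn is `N#CC[C@@H:1]([CH3:2])[O:5][CH:3]=[O:7]>>N#CC[CH:1]=[CH2:2].[O:5]=[CH:3][OH:7]`. As drawn, from left to right, this step is an ester pyrolysis (syn elimination of an acid from a carboxylic or carbonic ester). The reactant `[CH3:2][C@H:1](CC#N)[O:5][CH:3]=[O:7]` is a formate ester, and C1 is its stereocentre. The product side holds two separate molecules: the alkene `[CH2:2]=[CH:1]CC#N`, a nitrile with a terminal double bond, and formic acid `[O:5]=[CH:3][OH:7]`. On the product side H2-O7 is new, while H2-C2 and C1-O5 are gone. H2 passes from C2 to O7. C2-C1 rises to a double bond. O5-C3 rises to a double bond, and C3-O7 drops to a single bond. The reacting atoms C1, C2, H2, O7, C3 and O5 form a ring of six atoms at the transition state. Reaction energies are differences between the separate, relaxed molecules of the two sides; the energies are electronic, in the gas phase; both levels are run on one set of geometries, from B3LYP-D3(BJ)/def2-SVP. The reaction energy of this step is 19.4 kcal/mol at B3LYP/def2-SVP, 23.4 kcal/mol at B3LYP-D3(BJ)/def2-SVP; that is a shift of +4.0 kcal/mol. Among the 220 steps counted for this class, the shift has a median of +4.8 kcal/mol, eight of ten from +3.9 kcal/mol to +6.5 kcal/mol; this step is among those counted and lies inside that span. Given a further step of the class, the reaction energy at B3LYP-D3(BJ)/def2-SVP is estimated as the one at B3LYP/def2-SVP plus 4.8 kcal/mol; 1.7 kcal/mol is the margin, that span's farthest reach from its median; it is the shift's spread that the margin measures: how near either level comes to the true value is another matter. Applied to this step, the rule turns 19.4 kcal/mol into 24.2 kcal/mol (plus 4.8 kcal/mol), where B3LYP-D3(BJ)/def2-SVP gives 23.4 kcal/mol, 0.8 kcal/mol away, inside the margin.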